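`C[CH:4]=[C:7]=O.C1COC([CH:5]=[O:3])O1`

C4-C5 and C7-O3 are the two bonds you have to make here, and you can find both pairs of atoms in the reaction as drawn: `C[CH:4]=[C:7]=O.C1COC([CH:5]=[O:3])O1>>C[C@@H:4]1[C:7](=O)[O:3][C@@H:5]1C1OCCO1`. As drawn, from left to right, this step is a [2+2] cycloaddition of a ketene with a carbonyl compound to a beta-lactone.

Start with the left-hand molecule. What is it? A ketene: C7 carries a double bond to C4 and a double bond to its own oxygen, and it bears no hydrogen and no other group. C4, at the other end of that run of double bonds, bears one methyl group and one hydrogen.

Now the partner. Where is its carbonyl group? At C5, which is double-bonded to O3 and bears one hydrogen, so this molecule is an aldehyde. The remaining position on C5 is taken by a five-membered ring of three carbons and two oxygens, and the ring carbon attached to C5 stands between the two ring oxygens. None of the ring's atoms carries a label.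

Which atoms pair up? C4, the methyl-bearing carbon of the ketene, joins C5, the aldehyde carbon, and C7 joins O3. C4-C5 forms as a new bond, and C7-O3 forms as a new bond. What about bonds that break? As drawn, none breaks outright: C4-C7 drops to a single bond, and C5-O3 drops to a single bond.

What is new in the product? A four-membered ring of C4, C5, O3 and C7, with C7 keeping its double bond to oxygen. C4 bears its methyl group and hydrogen, C5 bears its hydrogen and the five-membered ring, and you will see both drawn as stereocentres.

Counted from the separated molecules: electronic energies, gas phase, geometries from B3LYP-D3(BJ)/def2-SVP throughout. From M06-2X/def2-TZVP to ωB97M-V/def2-TZVP this step's barrier goes from 23.3 kcal/mol to 21.7 kcal/mol: by -1.6 kcal/mol. Of its class 357 steps are computed alike: for them that move has a median of -0.9 kcal/mol, and eight of ten lie between -1.3 kcal/mol and 0.0 kcal/mol: this step lies under the lower end of that span. A next step of this class computed alike: its barrier at M06-2X/def2-TZVP plus the class's median, give or take 0.9 kcal/mol, is what to expect at ωB97M-V/def2-TZVP: it held in eight of ten or more of these steps. This step's own sum, 22.4 kcal/mol, misses its barrier at ωB97M-V/def2-TZVP by 0.7 kcal/mol: within the allowance.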